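The bonds to be made and broken stand in the labelled structures of `C=[C:3](C[N:9]=[C:2](N)N)[NH2:7]>>C=[C:3]1C[N:9]1[C:2](N)(N)[NH2:7]`: C2-N7 and C3-N9 form, and C3-N7 breaks. Its class: steps of two public data sets, computed anew, in which bonds between the same elements form, break and change their order in the same pattern. The reactant `C=[C:3]([NH2:7])C[N:9]=[C:2](N)N` is an open-chain molecule with no formal charge, and its two nitrogen-bearing ends are joined by one methylene carbon, the link carbon. At one end stands an enamine: C3 carries a double bond to a terminal methylene carbon, the amino nitrogen N7 with its two hydrogens, and the link carbon. At the other end stands a guanidine unit: the link carbon is bonded to N9, N9 carries a double bond to C2 and bears no hydrogen, and C2 bears two further amino groups, which are unlabelled and keep their bonds to C2 in this step. As drawn, N9 stands two bonds from C3, through the link carbon, and N7 stands four bonds from C2. The amino nitrogen N7 changes carbon in this step: it is bonded to C3 in the reactant and to C2 in the product, with its two hydrogens in place. C2-N9 drops to a single bond. No hydrogen changes its atom, and the two sides have the same molecular formula. At the saddle point C2, N7, C3 and N9 form a ring of four atoms. New in the product `C=[C:3]1C[N:9]1[C:2](N)(N)[NH2:7]` is a three-membered ring of C3, N9 and the link carbon, with the double bond from C3 to the terminal methylene carbon outside it; C2 now bears three amino groups as well as N9.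

Geometries from B3LYP-D3(BJ)/def2-SVP; on them electronic energies in the gas phase, barriers from the minimum at the reactant end of the path. The barrier of this step: 96.4 kcal/mol at B3LYP/def2-SVP; 95.7 kcal/mol at B3LYP-D3(BJ)/def2-SVP; the move, -0.7 kcal/mol. For that change the class's median is -0.6 kcal/mol over 101 steps computed alike; eight of ten lie between -1.7 kcal/mol and +0.2 kcal/mol; this step lies inside that span. A next step of this class computed alike: its barrier at B3LYP/def2-SVP plus the class's median, give or take 1.1 kcal/mol, is what to expect at B3LYP-D3(BJ)/def2-SVP: it held in eight of ten or more of these steps. On this step itself 96.4 kcal/mol with the median added gives 95.8 kcal/mol, 0.1 kcal/mol from the 95.7 kcal/mol at B3LYP-D3(BJ)/def2-SVP: within that allowance; with nothing added the two barriers lie 0.7 kcal/mol apart; this step is one of the 101 steps counted.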